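The forecaster pictured a fragile and energy-rich starting molecule on seeing `COC(=O)C[C:6]#[N+:7][S-:8].c1ccc([C:3]#[CH:4])nc1>>COC(=O)C[c:6]1[n:7][s:8][c:3](-c2ccccn2)[cH:4]1`. On the left stands a chain of three atoms, C6, N7 and S8, with C6 tied to a methylene that carries the methyl ester. On the right stands a terminal alkyne: C3 carries the pyridine ring and C4 carries the hydrogen. Two bonds form, C6-C4 and S8-C3. The product ring has five members: three carbons, one nitrogen and one sulfur.

The step drawn here, read from left to right, is a 1,3-dipolar cycloaddition of a nitrile sulfide to an alkyne.

Partner A is `COC(=O)C[C:6]#[N+:7][S-:8]`, which bears C6, N7 and S8, and partner B is `[CH:4]#[C:3]c1ccccn1`, which bears C3 and C4.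

The forecaster reasoned that this dipole and an electron-poor alkyne would have a small frontier-orbital gap, so the barrier should be low. It reasoned that the large release of energy on forming the ring would push the transition state early. Both new bonds should then still be long at the top of the climb. The forecaster expected C6-C4 to be the tighter contact, because the orbital match should be best there and small carbon atoms should come close. The S8-C3 contact should stay longer, since the forecaster thought soft, polarizable sulfur would engage from farther away.

What do the frontier orbitals of the two molecules look like? Partner A has the HOMO of partner A at -5.8 eV at B3LYP-D3(BJ)/def2-SVP and the LUMO of partner A at -0.5 eV at B3LYP-D3(BJ)/def2-SVP. Partner B has the HOMO of partner B at -6.9 eV at B3LYP-D3(BJ)/def2-SVP and the LUMO of partner B at -1.5 eV at B3LYP-D3(BJ)/def2-SVP. Set across from each other, the gap from the HOMO of partner B to the LUMO of partner A at B3LYP-D3(BJ)/def2-SVP, 6.3 eV, is larger than the gap from the HOMO of partner A to the LUMO of partner B at B3LYP-D3(BJ)/def2-SVP, 4.3 eV.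

Next, the two contacts, starting with the carbon pair. The finished ring has a C6-C4 distance of 1.43 Å at the product end of the path. The saddle point has a C6-C4 distance of 2.47 Å at the transition state. The forecast of 2.20 Å for C6-C4 was 0.27 Å too short.

The sulfur contact comes next. The finished ring has an S8-C3 distance of 1.74 Å at the product end of the path. At the saddle point the optimised structure has an S8-C3 distance of 2.64 Å at the transition state. The forecast of 2.55 Å for S8-C3 was 0.09 Å too short, which counts as a hit.

Distances are one measure, and electrons are another. Charges are IAO charges and bond orders are Wiberg bond orders in the IAO basis, at B3LYP-D3(BJ)/def2-SVP. The new contacts carry a bond order of 0.19 for C6-C4 at the transition state and a bond order of 0.20 for S8-C3. The two triple bonds of the partners stand at a bond order of 2.21 for C6-N7 and a bond order of 2.59 for C4-C3. How far along is each new bond? C6-C4 stands at 15% of its change in bond order, and S8-C3 stands at 17% of its change in bond order. The two forming bonds have made 16% of their change in bond order on average. The blind forecast that the transition state would be early holds: the saddle point is early. The path has a single stage, and at the transition state, S8-C3 and C6-C4 are about equally far along.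

Where does the charge go on the way up? The sulfur end has a charge of -0.13 e on S8 at the reactant end of the path and then a charge of 0.08 e on S8 at the transition state. The carbon end of the same partner has a charge of 0.13 e on C6 at the reactant end of the path and then a charge of 0.07 e on C6 at the transition state. Partner A has given up 0.06 e of charge at the transition state, and partner B has taken up 0.06 e of charge at the transition state.

That leaves the energy. Barriers are counted from the complex of the two partners; unless something else is named they are given in electronic energy, in the gas phase, at ωB97M-V/def2-TZVP//B3LYP-D3(BJ)/def2-SVP. Bending each partner into its saddle-point shape has a price. The electronic distortion energy of partner B at B3LYP-D3(BJ)/def2-SVP in the gas phase, 5.8 kcal/mol, is smaller than that of partner A, 12.7 kcal/mol. On the other side of the ledger stands an electronic interaction energy of -15.2 kcal/mol between the two distorted partners at the transition state at B3LYP-D3(BJ)/def2-SVP in the gas phase. For the whole step the calculation arrives at a reaction energy in electronic energy between the minima at the two ends of the path at ωB97M-V/def2-TZVP//B3LYP-D3(BJ)/def2-SVP in the gas phase that comes to -83.5 kcal/mol.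

How high is the climb itself? With the two molecules apart as the starting point, the calculation has a barrier of 3.2 kcal/mol in electronic energy above the separated molecules at B3LYP-D3(BJ)/def2-SVP in the gas phase. Going from the gas phase to the SMD (solvation model based on density) continuum model of toluene at B3LYP-D3(BJ)/def2-SVP, in electronic energy, raises the barrier, counted from the separated molecules, by 3.0 kcal/mol. Going from the gas phase to the SMD (solvation model based on density) continuum model of acetonitrile at B3LYP-D3(BJ)/def2-SVP, in electronic energy, raises the barrier, counted from the separated molecules, by 4.9 kcal/mol. With the complex as the starting point comes a barrier of 15.3 kcal/mol in electronic energy above the complex of the two partners at B3LYP-D3(BJ)/def2-SVP in the gas phase. One caution: in a basis of this size each partner borrows the other's basis functions once the two are close, which lowers the complex and the transition state by a few kcal/mol against the separated molecules (basis-set superposition). Other functionals on the same geometries follow. One gives a barrier of 14.8 kcal/mol in electronic energy above the complex of the two partners at PBE0-D3(BJ)/def2-TZVP//B3LYP-D3(BJ)/def2-SVP in the gas phase. Another gives a barrier of 19.1 kcal/mol in electronic energy above the complex of the two partners at ωB97X-D/def2-SVP//B3LYP-D3(BJ)/def2-SVP in the gas phase. A third gives a barrier of 19.7 kcal/mol in electronic energy above the complex of the two partners at M06-2X/def2-TZVP//B3LYP-D3(BJ)/def2-SVP in the gas phase. The reference figure for this step is a barrier of 18.7 kcal/mol in electronic energy above the complex of the two partners at ωB97M-V/def2-TZVP//B3LYP-D3(BJ)/def2-SVP in the gas phase. The blind forecast of 9.0 kcal/mol for the barrier in electronic energy above the complex of the two partners at ωB97M-V/def2-TZVP//B3LYP-D3(BJ)/def2-SVP in the gas phase was 9.7 kcal/mol too low.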